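`CC(C)(C)c1c[n:5][c:2]([N:4]=[N+:7]=[N-:1])cn1`

Let's start with what is on the board. We have a six-membered ring with two nitrogens, N5 among them. C2, right beside N5, carries the azide group, with N4 bonded to C2, then N7, then the terminal N1. A tert-butyl group sits further round the ring, with one ring carbon between it and N5. Here is the step: `CC(C)(C)c1c[n:5][c:2]([N:4]=[N+:7]=[N-:1])cn1>>CC(C)(C)c1c[n:5]2[c:2](cn1)[n:4][n:7][n:1]2`

As drawn, from left to right, this step is an azide-tetrazole ring closure.

The one bond drawn as new is N5-N1, and it forms a five-membered ring of C2, N4, N7, N1 and N5. How high is the climb, and where does the step end? The forecaster pictured N5 attacking N1 with its lone pair. The forecaster reasoned that bending the near-linear azide should cost energy. The forecaster argued that an electron-poor ring should make N5 less nucleophilic and raise the barrier slightly. The forecaster thought that the tert-butyl group should give a small compensating push. For the far end, the forecaster reasoned that a new bond and an aromatic tetrazole ring should favour the product. The forecaster thought that N5 should take on positive character as a bridgehead. The forecaster argued that the gas phase should give the polar tetrazole form no extra help. The forecaster concluded that the closure should run downhill.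

Now for numbers: barriers are counted from the reactant at its lowest located minimum; unless something else is named they are given in electronic energy, in the gas phase, at ωB97M-V/def2-TZVP//B3LYP-D3(BJ)/def2-SVP. The calculation places the saddle point at a barrier of 20.6 kcal/mol in electronic energy above the reactant at its lowest located minimum at ωB97M-V/def2-TZVP//B3LYP-D3(BJ)/def2-SVP in the gas phase. The blind forecast of 24.0 kcal/mol for the barrier in electronic energy above the reactant at its lowest located minimum at ωB97M-V/def2-TZVP//B3LYP-D3(BJ)/def2-SVP in the gas phase came out 3.4 kcal/mol too high.

Let's walk through the kinds of energy. Zero-point energy comes in to give a barrier of 20.1 kcal/mol in electronic energy with zero-point energy above the reactant at its lowest located minimum at ωB97M-V/def2-TZVP//B3LYP-D3(BJ)/def2-SVP in the gas phase. The enthalpy column has a barrier of 19.4 kcal/mol in enthalpy above the reactant at its lowest located minimum at ωB97M-V/def2-TZVP//B3LYP-D3(BJ)/def2-SVP in the gas phase.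

The free energy of activation is the free-energy difference between the saddle point and the starting minimum, the quantity that enters the rate in transition-state theory. For this step we write a barrier of 21.0 kcal/mol in free energy (harmonic, 1 atm) above the reactant at its lowest located minimum at ωB97M-V/def2-TZVP//B3LYP-D3(BJ)/def2-SVP in the gas phase. Going from electronic energy to free energy (harmonic, 1 atm) at B3LYP-D3(BJ)/def2-SVP in the gas phase moves the barrier, counted from the reactant at its lowest located minimum, by 0.4 kcal/mol, which counts as about the same. Treating the low modes differently gives a barrier of 20.8 kcal/mol in free energy (low modes after Grimme, 1 atm) above the reactant at its lowest located minimum at ωB97M-V/def2-TZVP//B3LYP-D3(BJ)/def2-SVP in the gas phase. The standard state is the remaining choice, and there we have a barrier of 21.0 kcal/mol in free energy (harmonic, 1 M) above the reactant at its lowest located minimum at ωB97M-V/def2-TZVP//B3LYP-D3(BJ)/def2-SVP in the gas phase and a barrier of 20.8 kcal/mol in free energy (low modes after Grimme, 1 M) above the reactant at its lowest located minimum at ωB97M-V/def2-TZVP//B3LYP-D3(BJ)/def2-SVP in the gas phase.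

From where do we count? The minimum at the reactant end of the path is a starting point of its own, and from it we read a barrier of 20.6 kcal/mol in electronic energy above the minimum at the reactant end of the path at ωB97M-V/def2-TZVP//B3LYP-D3(BJ)/def2-SVP in the gas phase.

Now, where does the step lead? The path ends with a reaction energy in electronic energy between the minima at the two ends of the path at ωB97M-V/def2-TZVP//B3LYP-D3(BJ)/def2-SVP in the gas phase that comes to -4.2 kcal/mol. We also have a reaction energy in electronic energy between the minima at the two ends of the path at B3LYP-D3(BJ)/def2-SVP in the gas phase that comes to 2.0 kcal/mol. The board also takes a reaction energy in electronic energy between the separate, relaxed molecules of the two sides at ωB97M-V/def2-TZVP//B3LYP-D3(BJ)/def2-SVP in the gas phase that comes to -4.2 kcal/mol. The blind forecast of -4.0 kcal/mol for the reaction energy in electronic energy between the separate, relaxed molecules of the two sides at ωB97M-V/def2-TZVP//B3LYP-D3(BJ)/def2-SVP in the gas phase came out 0.2 kcal/mol too high, which counts as a hit.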